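In the diazo compound `CN(C)C(=O)[CH:3]=[N+:4]=[N-:8]` the dimethylamide group sits on C3, which also carries one hydrogen and is bonded to N4, and N8 is the terminal nitrogen. In the alkyne `COC(OC)[C:6]#[CH:1]` a carbon bearing two methoxy groups sits on C6, and C1 is the terminal alkyne carbon with one hydrogen. The two partners are drawn to give `COC(OC)[C:6]1=[CH:1][N:8]=[N:4][C@@H:3]1C(=O)N(C)C`. As drawn, from left to right, this step is a 1,3-dipolar cycloaddition of a diazo compound to an alkyne. C3-C6 and N8-C1 form in the same step, C3-N4 drops to a single bond, and C6-C1 drops to a double bond. The product holds a ring of five atoms.

The forecaster reasoned that the amide carbonyl would withdraw electron density from C3. The forecaster judged the substituent on C6 to be mildly withdrawing by induction. It concluded that neither partner would be strongly polarized toward the other. The forecaster expected a barrier in the middle of the range for such steps. For the reaction energy, the forecaster reasoned that two new bonds in place of an alkyne pi bond and the cumulated diazo bonding would make the step strongly downhill. It expected the lost conjugation between the amide and C3 to temper that.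

Energies are given in electronic energy at ωB97M-V/def2-TZVP//B3LYP-D3(BJ)/def2-SVP in the gas phase and a barrier is counted from the separated molecules, unless something else is named. The calculation finds a barrier that comes to 15.7 kcal/mol in electronic energy above the separated molecules at ωB97M-V/def2-TZVP//B3LYP-D3(BJ)/def2-SVP in the gas phase. On the height of the climb, the blind forecast of 20.0 kcal/mol for the barrier in electronic energy above the separated molecules at ωB97M-V/def2-TZVP//B3LYP-D3(BJ)/def2-SVP in the gas phase turned out 4.3 kcal/mol too high. The other starting point is the complex of the two partners, which brings a barrier that comes to 20.3 kcal/mol in electronic energy above the complex of the two partners at ωB97M-V/def2-TZVP//B3LYP-D3(BJ)/def2-SVP in the gas phase. On the distance between the two zeros, counted from the complex of the two partners the barrier in electronic energy at B3LYP-D3(BJ)/def2-SVP in the gas phase is 8.1 kcal/mol higher than counted from the separated molecules. Keep basis-set superposition in mind: with a double-zeta basis, partners that sit close use each other's basis functions, so the complex and the saddle point both come out a few kcal/mol too low relative to the separated molecules.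

The level of theory is the next question. Side by side, keeping the structures of the saddle point and of the minima on both sides as B3LYP-D3(BJ)/def2-SVP gave them, the barrier in electronic energy above the separated molecules in the gas phase is 9.7 kcal/mol at B3LYP-D3(BJ)/def2-SVP, 17.6 kcal/mol at M06-2X/def2-TZVP, 9.6 kcal/mol at PBE0-D3(BJ)/def2-SVP, 13.6 kcal/mol at ωB97X-D/def2-SVP and 15.7 kcal/mol at ωB97M-V/def2-TZVP. Taking one comparison at a time, in electronic energy in the gas phase, the change from B3LYP-D3(BJ)/def2-SVP to M06-2X/def2-TZVP//B3LYP-D3(BJ)/def2-SVP raises the barrier, counted from the separated molecules, by 7.9 kcal/mol. Likewise, in electronic energy in the gas phase, the change from B3LYP-D3(BJ)/def2-SVP to ωB97X-D/def2-SVP//B3LYP-D3(BJ)/def2-SVP raises the barrier, counted from the separated molecules, by 3.9 kcal/mol. Last among these comparisons, in electronic energy in the gas phase, the change from B3LYP-D3(BJ)/def2-SVP to PBE0-D3(BJ)/def2-SVP//B3LYP-D3(BJ)/def2-SVP moves the barrier, counted from the separated molecules, by 0.1 kcal/mol: the two values count as about the same. Continuum solvent comes at the end of the list: at B3LYP-D3(BJ)/def2-SVP, in electronic energy, a conductor-like polarizable continuum model of acetonitrile in place of the gas phase raises the barrier, counted from the separated molecules, by 4.1 kcal/mol, and at B3LYP-D3(BJ)/def2-SVP, in electronic energy, the SMD (solvation model based on density) continuum model of acetonitrile in place of the gas phase raises the barrier, counted from the separated molecules, by 3.3 kcal/mol. With the other solvent, at B3LYP-D3(BJ)/def2-SVP, in electronic energy, a conductor-like polarizable continuum model of toluene in place of the gas phase raises the barrier, counted from the separated molecules, by 2.2 kcal/mol, and at B3LYP-D3(BJ)/def2-SVP, in electronic energy, the SMD (solvation model based on density) continuum model of toluene in place of the gas phase raises the barrier, counted from the separated molecules, by 1.7 kcal/mol.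

Where the step leads is the last question. The step has a reaction energy that comes to -53.7 kcal/mol in electronic energy between the separate, relaxed molecules of the two sides at ωB97M-V/def2-TZVP//B3LYP-D3(BJ)/def2-SVP in the gas phase. The blind forecast of -36.0 kcal/mol for the reaction energy in electronic energy between the separate, relaxed molecules of the two sides at ωB97M-V/def2-TZVP//B3LYP-D3(BJ)/def2-SVP in the gas phase turned out 17.7 kcal/mol too high. The path has a reaction energy that comes to -47.7 kcal/mol in electronic energy between the minima at the two ends of the path at ωB97M-V/def2-TZVP//B3LYP-D3(BJ)/def2-SVP in the gas phase. The same path has a reaction energy that comes to -43.9 kcal/mol in electronic energy between the minima at the two ends of the path at B3LYP-D3(BJ)/def2-SVP in the gas phase.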